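How does this step run, `C[N:1]1[C:9](=[O:4])[C:7](=O)[CH:6]=[C:3]1c1ccc(C(=O)C(F)(F)F)cc1>>C/[N:1]=[C:3](\c1ccc(C(=O)C(F)(F)F)cc1)[CH:6]=[C:7]=O.[C-:9]#[O+:4]`, and how high is its barrier?

Start with the groups, read straight off the left side of the arrow. The reactant is a five-membered ring of four carbons and one nitrogen. N1 carries a methyl group and is bonded to C9 and C3 inside the ring. C9 is a carbonyl carbon, double-bonded to O4, and the carbonyl at C9 is an amide carbonyl with N1 as its nitrogen. Its ring neighbour C7 is a second carbonyl carbon, so the ring holds two adjacent carbonyl groups. C6 carries one hydrogen and a double bond to C3. C3 carries a benzene ring, and that benzene ring bears, in the para position, a ketone with a trifluoromethyl group on it. That ketone has no labelled atom in it, and neither has the methyl group.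

Now the right side of the arrow. There are two products, and the ring is gone from both. C9 and O4 have become carbon monoxide, a molecule of two atoms. The other product is an open chain: the methyl group on N1, N1 double-bonded to C3, C3 still holding its benzene ring, then C6, then C7 with its oxygen. C6, C7 and that oxygen make up a ketene.

Go through the bonds one at a time. N1-C9 breaks. C9-C7 breaks. Those are the two bonds that break, and no bond forms. N1-C3 rises to a double bond, C7-C6 rises to a double bond, C6-C3 drops to a single bond, and C9-O4 rises to a triple bond. All six changes belong to the same step, and the arrow links one molecule to two.

How high is the saddle point for all of that?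

Energies are electronic, at B3LYP-D3(BJ)/def2-SVP; the barrier is counted from the minimum at the reactant end of the path; each number in a solvent rests on single points at the gas-phase geometries and is set against the gas phase; 0.5 kcal/mol or less counts as about the same. The calculation gives this step a barrier of 44.8 kcal/mol in the gas phase. In acetonitrile the conductor-like model raises the barrier by 5.3 kcal/mol and SMD raises it by 7.0 kcal/mol. In toluene the conductor-like model raises the barrier by 2.8 kcal/mol and SMD raises it by 4.6 kcal/mol. Acetonitrile leaves the barrier 2.5 kcal/mol above where toluene leaves it, both in the conductor-like model. The charges are IAO charges. As drawn, the labelled atoms are the ring nitrogen N1, the ring carbons C3, C6, C7 and C9, and the carbonyl oxygen O4: N1-C9 and C9-C7 break, N1-C3 and C7-C6 rise to double bonds, C6-C3 drops to a single bond, and C9-O4 rises to a triple bond. Signs aside, the labelled atoms bear about as much charge at the transition state as at the reactant end of the path. In every 100 steps computed alike whose labelled atoms bear about as much charge, signs aside, at the transition state, acetonitrile in the conductor-like model lowers the barrier in 46, raises it in 18 and leaves it about the same in 36: this step belongs to the 18 with the higher barrier; in SMD acetonitrile raises this step's barrier.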